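`N[C:6](=[O:4])[NH:5][NH:3]O`

Two bonds carry the change: N3-O4 forms and N3-N5 breaks. In the reactant `N[C:6](=[O:4])[NH:5][NH:3]O` the carbonyl carbon C6 holds the oxygen O4 by a double bond and the nitrogen N5 by a single bond, and N5 is in turn bonded to N3, the nitrogen that bears the hydroxyl group. In the product `[H]/[N:5]=[C:6](\N)[O:4][NH:3]O` N3 is attached to O4. The hydroxylamino fragment has thus moved from the nitrogen side of C6 to its oxygen side, while the amino group on C6 takes no part. The drawn structures show what accompanies this shift. C6-O4 drops to a single bond. N5-C6 rises to a double bond, and N5 keeps its one hydrogen as an imine nitrogen. At the saddle point the reacting atoms N3, O4, C6 and N5 form a ring of four atoms, in which N3 passes from N5 to O4 across C6.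

The saddle point and the minima on both sides of it were optimised at B3LYP-D3(BJ)/def2-SVP in the gas phase; each further level enters as a single point on those structures. How high is the barrier of such a migration? By how much does the number differ when the level is exchanged? For what comes next, energies are given in electronic energy at B3LYP-D3(BJ)/def2-SVP in the gas phase, unless something else is named, and a barrier is counted from the minimum at the reactant end of the path.

The dispersion term is taken by itself at the start: at B3LYP-D3(BJ)/def2-SVP, in electronic energy, the D3(BJ) dispersion term moves the barrier, counted from the minimum at the reactant end of the path, by 0.1 kcal/mol, which counts as about the same. Next stands a level with another functional and another basis set: in electronic energy in the gas phase, the change from B3LYP-D3(BJ)/def2-SVP to M06-2X/def2-TZVP//B3LYP-D3(BJ)/def2-SVP raises the barrier, counted from the minimum at the reactant end of the path, by 10.6 kcal/mol. For the remaining level, in electronic energy in the gas phase, the change from B3LYP-D3(BJ)/def2-SVP to ωB97M-V/def2-TZVP//B3LYP-D3(BJ)/def2-SVP raises the barrier, counted from the minimum at the reactant end of the path, by 6.3 kcal/mol.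

The barriers themselves come in the same order of levels: with the saddle point and the minima on both sides kept as optimised at B3LYP-D3(BJ)/def2-SVP, the barrier in electronic energy above the minimum at the reactant end of the path in the gas phase comes to 67.3 kcal/mol at B3LYP-D3(BJ)/def2-SVP, 67.4 kcal/mol at B3LYP/def2-SVP, 78.0 kcal/mol at M06-2X/def2-TZVP and 73.7 kcal/mol at ωB97M-V/def2-TZVP.

How do the two ends of the path lie relative to each other? At the geometry's own level the calculation finds a reaction energy in electronic energy between the minima at the two ends of the path at B3LYP-D3(BJ)/def2-SVP in the gas phase that comes to 29.4 kcal/mol. With the dispersion term left out there is a reaction energy in electronic energy between the minima at the two ends of the path at B3LYP/def2-SVP//B3LYP-D3(BJ)/def2-SVP in the gas phase that comes to 29.2 kcal/mol. The single points on the same structures yield a reaction energy in electronic energy between the minima at the two ends of the path at M06-2X/def2-TZVP//B3LYP-D3(BJ)/def2-SVP in the gas phase that comes to 28.4 kcal/mol. The series closes with a reaction energy in electronic energy between the minima at the two ends of the path at ωB97M-V/def2-TZVP//B3LYP-D3(BJ)/def2-SVP in the gas phase that comes to 28.1 kcal/mol.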